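Student: Here is a step, `CO[C@@H:5](C)[C:3]#[N:1]>>CO[C@@H:5](C)[N+:1]#[C-:3]`: what happens in it, and what margin should I keep on the barrier of a further step of the same class?

Tutor: Let us read the drawing, starting at the reacting atoms. The reactant is a small nitrile with six non-hydrogen atoms. C5 is a stereocentre carrying a hydrogen, a methyl group, a methoxy group and the cyano group, so the oxygen of the methoxy group stands directly on a reacting atom. In the cyano group, C3 is triple-bonded to N1; C3 is bonded to C5 and N1 alone, and N1 to C3 alone. In this step, as in every member of its class, a carbon-nitrogen bond forms and a carbon-carbon bond breaks; the members are steps that start from one molecule, all from two public data sets and recomputed here. For the class it counts which bonds change and which of them share an atom, nothing else in the molecule; no member has more than 10 non-hydrogen atoms.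

Now the step itself. One molecule turns into one isomer of it, and the reacting atoms are C5, C3 and N1. C5-C3 breaks and C5-N1 forms: C5 starts out bonded to the carbon end of the two-atom unit and ends up bonded to its nitrogen end. The product is an isocyanide. Its new bond is C5-N1, and C5 now bears N1 in the place that C3 held. N1 bears C5 and C3 and a formal positive charge, and C3, bonded to N1 alone, bears a formal negative charge.

The two barriers are taken from the minimum at the reactant end of the path; one level serves throughout, B3LYP-D3(BJ)/def2-SVP, for geometries and harmonic frequencies too; free energies are for an ideal gas at 1 atm, 298.15 K; in this class one molecule passes through the saddle point. A Gibbs free energy of activation adds to the electronic barrier the changes in zero-point energy, thermal enthalpy and, times minus the temperature, entropy. In electronic energy the barrier is 53.5 kcal/mol, in free energy 51.6 kcal/mol: this step's correction comes to -1.9 kcal/mol. A lone molecule gives up neither its translation nor much of its rotation on the way up, so the entropy term stays small: -0.2 kcal/mol. -2.0 kcal/mol is the median correction over 250 of the class's steps, and -3.3 kcal/mol to -1.3 kcal/mol holds four in five of them; the step told here lies inside that range. With 2.0 kcal/mol taken off, the electronic barrier met the barrier in free energy within 1.3 kcal/mol in at least four of five counted steps; the same serves for a further step of the class. Here: 53.5 kcal/mol less 2.0 kcal/mol leaves 51.5 kcal/mol, against 51.6 kcal/mol computed: 0.1 kcal/mol apart, inside the margin.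

How often such an estimate holds was counted on some computed cases of the class; for further cases it may hold less often.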